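Question: how does the transfer of two hydrogens from `CC(C)(O)CN` to `C=CC` run along its path, and how high is its barrier?

Start with the structures as drawn. In the hydrogen-giving molecule, `CC(C)(O)[CH2:5][NH2:1]`, the carbon C5 carries the hydrogen H5 and is joined on one side to the nitrogen N1 and on the other to a carbon that bears two methyl groups and a hydroxyl group. N1 carries the hydrogen H1. In the other molecule, `C[CH:9]=[CH2:4]`, C9 is the inner carbon of the double bond and bears a methyl group, and C4 is the methylene end. The products are `C[CH2:9][CH3:4]` and `[H]/[N:1]=[CH:5]/C(C)(C)O`. Two bonds break and two bonds form. C5-H5 breaks and C9-H5 forms, so H5 goes from carbon to carbon. N1-H1 breaks and C4-H1 forms, so H1 goes from nitrogen to carbon. C5-N1 rises to a double bond, and C9-C4 drops to a single bond. The reacting atoms form a ring of six atoms at the transition state.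

What would one expect from these structures alone? The forecaster reasoned that both hydrogens would move within one cyclic array, so that the path should run in a single stage with no hidden intermediate. It reasoned that the alkene is unpolarised and the two bonds to hydrogen in the giving molecule are strong, so the barrier should be costly. The forecaster judged that the neighbouring carbinol group would give no real electronic help. The forecaster thought the reaction would release only some energy, so that the transition state should be central. On the sequence, the forecaster argued that the lone pair on nitrogen could support positive character on C5 as H5 leaves like a hydride, and that the negative character would then sit on the primary carbon C4. It therefore expected C9-H5 to change before C4-H1.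

Now the calculation. Two conventions come in here: barriers are counted from the complex of the two partners; unless something else is named they are given in electronic energy, in the gas phase, at B3LYP-D3(BJ)/def2-SVP, and bond orders are Wiberg bond orders in the IAO basis.

Look at the reactant end of the path, at the positions of H5 and H1: at 2% of the stretch of the path in which the bonds change the electronic energy at B3LYP-D3(BJ)/def2-SVP in the gas phase is 13.0 kcal/mol above the complex of the two partners, with C9-H5 at 1.84 Å (bond order 0.06), C4-H1 at 1.94 Å (0.05), C5-H5 at 1.12 Å (0.87), N1-H1 at 1.03 Å (0.88).

The next thing to look at is where H5 and H1 stand near the top of the profile: at 48% of that stretch the energy is 36.4 kcal/mol, with C9-H5 at 1.32 Å (bond order 0.54), C4-H1 at 1.38 Å (0.47), C5-H5 at 1.41 Å (0.40), N1-H1 at 1.29 Å (0.46).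

Where does the saddle point lie? The transition state comes at 46% of the stretch of the path in which the bonds change. On its position, the blind forecast that the transition state would be central holds: judged by how far the bond changes have come, the transition state is central.

Do the bonds of the giving molecule change one by one? The calculation finds that along the path C5-H5 and N1-H1 change together. As for the two new bonds to carbon, the blind forecast that C9-H5 would change before C4-H1 along the path has the numbers leaning in its favour: they put C9-H5 ahead, though not by enough on every measure for a firm call. The forecast that the path would run in one stage holds: the path has a single stage.

How high is the climb? The path's own top corresponds to a 36.7 kcal/mol barrier in electronic energy above the complex of the two partners at B3LYP-D3(BJ)/def2-SVP in the gas phase. A single-point energy on the same geometries yields a 45.1 kcal/mol barrier in electronic energy above the complex of the two partners at ωB97M-V/def2-TZVP//B3LYP-D3(BJ)/def2-SVP in the gas phase. Regarding the height, the blind forecast of 42.0 kcal/mol for the barrier in electronic energy above the complex of the two partners at B3LYP-D3(BJ)/def2-SVP in the gas phase was 5.3 kcal/mol too high.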